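`C[Si](C)(C)O/[CH:2]=[CH:1]\[CH2:3][O:8][C:9]#[N:7]`

A trimethylsilyloxy group sits on the alkene carbon C2, and C1 is its double-bonded neighbour. C3, a methylene carbon joined to C1, carries the cyanate group through O8, and C9 of that group is triply bonded to N7. The reaction as drawn is `C[Si](C)(C)O/[CH:2]=[CH:1]\[CH2:3][O:8][C:9]#[N:7]>>C[Si](C)(C)O[C@@H:2]([CH:1]=[CH2:3])[N:7]=[C:9]=[O:8]`. The new bond N7-C2 forms and O8-C3 breaks. C1-C2 drops to a single bond, N7-C9 drops to a double bond, C3-C1 rises to a double bond, and C9-O8 rises to a double bond. The product keeps the silyloxy group on C2, which now also bears N7 of the isocyanate group, and C1 and C3 make up a terminal vinyl group. C2 is a stereocentre in the product as drawn. The reacting atoms C2, C1, C3, O8, C9 and N7 form a ring of six atoms at the transition state. As drawn, from left to right, this step is a [3,3]-sigmatropic rearrangement of an allylic cyanate or thiocyanate to an isocyanate or isothiocyanate.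

The forecaster reasoned that the isocyanate would be far more stable than the cyanate, so the step should run strongly downhill. The transition state should then sit early and look like the reactant. The forecaster argued that the silyloxy oxygen could stabilize positive charge developing at C2 once O8-C3 started to stretch. Cleavage of O8-C3 should therefore run ahead of the formation of N7-C2. N7 would capture C2 as the nucleophilic end of the cyanate. One asynchronous transition state should carry the whole change, in a path of a single stage. The forecaster concluded that the exothermic drive and the donor oxygen should keep the barrier below that of an unsubstituted allyl cyanate.

For the energies that come next, unless something else is named, barriers are counted from the minimum at the reactant end of the path and given in electronic energy, in the gas phase, at B3LYP-D3(BJ)/def2-SVP. The bond orders are of Wiberg's kind, in the IAO basis and the charges are IAO charges. On the shape of the path, the blind forecast that the path would run in one stage holds: the path has a single stage. Where does the transition state lie? 26% of the stretch of the path in which the bonds change lies before the transition state. The two bonds to watch there are N7-C2 and O8-C3: 25% of the way along the stretch of the path in which the bonds change, the electronic energy at B3LYP-D3(BJ)/def2-SVP in the gas phase lies 8.9 kcal/mol above the minimum at the reactant end of the path; N7-C2 measures 2.73 Å (bond order 0.08), O8-C3 measures 2.02 Å (0.34). How advanced are these two bonds at the saddle point? The blind forecast that the transition state would be early holds: the two forming and breaking bonds have made 34% of their change in bond order at the transition state, on average: by that measure (under 40% early, over 60% late) it is early; where it lies on the way, in per cent of the stretch, is another measure. Which of the two, N7-C2 or O8-C3, moves ahead? The blind forecast that O8-C3 would change before N7-C2 along the path holds: along the path O8-C3 changes before N7-C2. O8-C3 reaches half of its change at 20% of the stretch of the path in which the bonds change, and N7-C2 reaches half of its change at 74% of that stretch. The next point turns on N7-C2 and O8-C3 again: 76% of the way along the stretch of the path in which the bonds change, the electronic energy at B3LYP-D3(BJ)/def2-SVP in the gas phase lies 1.6 kcal/mol below the minimum at the reactant end of the path; N7-C2 measures 1.94 Å (bond order 0.50), O8-C3 measures 2.72 Å (0.04). At 76% of that stretch the path is not yet at its end: the energy there lies 22.7 kcal/mol above the minimum at the product end of the path. The calculation gives a reaction energy that comes to -24.3 kcal/mol between the minima at the two ends of the path, in electronic energy at B3LYP-D3(BJ)/def2-SVP in the gas phase. How high is the barrier? The climb comes out as a 12.4 kcal/mol barrier above the minimum at the reactant end of the path, in electronic energy at ωB97M-V/def2-TZVP//B3LYP-D3(BJ)/def2-SVP in the gas phase. The path itself carries an 8.9 kcal/mol barrier above the minimum at the reactant end of the path, in electronic energy at B3LYP-D3(BJ)/def2-SVP in the gas phase. The blind forecast of 19.0 kcal/mol for the barrier in electronic energy above the minimum at the reactant end of the path at B3LYP-D3(BJ)/def2-SVP in the gas phase lies 10.1 kcal/mol over the calculated value.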